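On seeing the structures, the forecaster thought of two reacting parts held on one chain. The structures are `CO/[C:7](=[CH:9]\CCCC[CH:1]=[CH2:3])[CH:6]=[CH2:2]>>CO[C:7]1=[CH:6][CH2:2][CH2:3][C@@H:1]2CCCC[C@@H:9]21`. The step drawn here, read from left to right, is an intramolecular Diels-Alder reaction.

What can be read from the drawing alone? A run of four carbons, C2, C6, C7 and C9, carries double bonds at C6-C2 and C9-C7, and a methoxy group stands on C7. A third double bond, C1-C3, lies at the far end of the chain, and four methylene groups link C9 to C1. Two bonds form, C9-C1 and C2-C3. In the same step C7-C6 rises to a double bond, while C9-C7, C6-C2 and C1-C3 each drop to a single bond. The product `CO[C:7]1=[CH:6][CH2:2][CH2:3][C@@H:1]2CCCC[C@H:9]12` has two fused six-membered rings and keeps its methoxy group on C7.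

What could a reader of these structures say beforehand? The forecaster reasoned that the methoxy group would moderately activate the run of four carbons. It expected an alkene partner with no withdrawing group to work against the reaction. The forecaster argued that the tether would pay much of the entropic cost in advance, and it reasoned that the strongly exothermic change would help as well. From that balance the forecaster inferred one figure for the barrier. The forecaster argued that the chain would hold C9 and C1 close together. That bond should then be the shorter one at the transition state, while C2-C3 between the free termini should stay the longer. The forecaster expected a strongly exothermic step with partially formed bonds to have a central transition state.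

What has to be known now is the height of the barrier, the two lengths and the place of the saddle point on the path. How is the height to be counted? The setting, unless another is named: electronic energy with zero-point energy, ωB97M-V/def2-TZVP//B3LYP-D3(BJ)/def2-SVP, the gas phase, with a barrier measured from the reactant at its lowest located minimum. Is the structure at the top a true saddle point? The optimised geometry has a single imaginary frequency of 471i cm-1. Does anything interrupt the path between its two ends? The path runs in one stage. With that settled, the height can be asked for. The calculation gives a barrier that comes to 27.0 kcal/mol above the reactant at its lowest located minimum, in electronic energy with zero-point energy at ωB97M-V/def2-TZVP//B3LYP-D3(BJ)/def2-SVP in the gas phase. The blind forecast of 26.0 kcal/mol for the barrier in electronic energy with zero-point energy above the reactant at its lowest located minimum at ωB97M-V/def2-TZVP//B3LYP-D3(BJ)/def2-SVP in the gas phase came out 1.0 kcal/mol too low, which counts as a hit. And how much energy does the whole step release? The step closes with a -41.5 kcal/mol reaction energy between the reactant and the product, each at its lowest located minimum, in electronic energy with zero-point energy at ωB97M-V/def2-TZVP//B3LYP-D3(BJ)/def2-SVP in the gas phase.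

Now the geometry, and a sceptic asks which saddle point is meant. The one studied here has a cis ring fusion. How long is the bond that closes the tether ring at that point? The computed structure has C9-C1 at 2.35 Å at the transition state. The forecast of 2.15 Å for C9-C1 came out 0.20 Å too short. And the bond between the two ends of the chain? Here the structure has C2-C3 at 2.28 Å. The forecast of 2.35 Å for C2-C3 came out 0.07 Å too long, which counts as a hit. Set side by side, C2-C3 at the transition state, 2.28 Å, is shorter than C9-C1, 2.35 Å. The forecast that C9-C1 would be the shorter of the two does not hold. As a yardstick, the finished ring has C9-C1 at 1.56 Å at the product end of the path and C2-C3 at 1.54 Å.

Lengths leave one question open: how much bonding is there at the top? Charges are IAO charges and bond orders are Wiberg bond orders in the IAO basis, at B3LYP-D3(BJ)/def2-SVP. The bond order of C9-C1 at the transition state, 0.30, and that of C2-C3, 0.34, are about the same. C9-C1 has made 30% of its change in bond order at the transition state, and C2-C3 has made 34% of its change in bond order. At the transition state, C2-C3 and C9-C1 are about equally far along. What of the four bonds of the old framework? The saddle point has C7-C6 with a bond order of 1.29 at the transition state and C9-C7 with a bond order of 1.45. Beside them stand C6-C2 with a bond order of 1.55 and C1-C3 with a bond order of 1.57. Which motion carries the molecule across the top? In that motion, C9-C1 makes up 41% of the stretching of the two forming bonds in the imaginary mode, and C2-C3 makes up 59% of the stretching of the two forming bonds in the imaginary mode. One last thing remains to be known, the place of the saddle point between the two ends. The two forming bonds have made 32% of their change in bond order on average at the transition state. The blind forecast that the transition state would be central does not hold: the transition state is early.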